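The question is how high the barrier of this step is, how long its two forming bonds are at the transition state, and what that transition state looks like. The forecaster could see the structures, the bonds that change, the level, the medium and the question; it could see no number of the calculation.

The reaction is drawn as `c1ccc([C:5]#[N+:3][S-:7])cc1.COC(OC)[C:4]#[CH:6]>>COC(OC)[c:4]1[s:7][n:3][c:5](-c2ccccc2)[cH:6]1`. As drawn, from left to right, this step is a 1,3-dipolar cycloaddition of a nitrile sulfide to an alkyne. Partner A is `[S-:7][N+:3]#[C:5]c1ccccc1`, which bears N3, C5 and S7, and partner B is `[CH:6]#[C:4]C(OC)OC`, which bears C4 and C6. C5 carries the phenyl group, C4 carries the carbon with the two methoxy groups, and C6 carries a hydrogen. Two bonds form, C5-C6 and S7-C4. C5-N3 and C6-C4 stand as triple bonds in the partners. The product contains a five-membered ring.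

The forecaster reasoned that a high-energy, short-lived dipole would pass into a stable ring, and it expected a strongly downhill step. The forecaster concluded that the transition state would be early, with forming bonds that would still be long. The forecaster judged that nitrile sulfides would be reactive dipoles and that terminal alkynes would be reasonable partners. The forecaster reasoned that these two points would set the electronic part of the barrier. It expected the cost of fixing two partners to come on top in free energy. It assumed that the complex would already have paid part of that cost. The forecaster reasoned that a sulfur-carbon bond would have a longer equilibrium length than a carbon-carbon bond. It expected a correspondingly larger forming distance for S7-C4 than for C5-C6.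

For the energies that now follow, unless something else is named, barriers are counted from the complex of the two partners and given in free energy (low modes after Grimme, 1 M), in the gas phase, at PBE0-D3(BJ)/def2-TZVP//B3LYP-D3(BJ)/def2-SVP. The calculation gives a barrier of 15.6 kcal/mol at PBE0-D3(BJ)/def2-TZVP//B3LYP-D3(BJ)/def2-SVP in the gas phase, in free energy (low modes after Grimme, 1 M), above the complex of the two partners. The blind forecast of 19.0 kcal/mol for the barrier in free energy (low modes after Grimme, 1 M) above the complex of the two partners at PBE0-D3(BJ)/def2-TZVP//B3LYP-D3(BJ)/def2-SVP in the gas phase was 3.4 kcal/mol too high. Next comes a -80.5 kcal/mol reaction energy at PBE0-D3(BJ)/def2-TZVP//B3LYP-D3(BJ)/def2-SVP in the gas phase, in free energy (low modes after Grimme, 1 M), between the minima at the two ends of the path. The path has a single stage.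

Now the geometry of the saddle point. Its optimised structure has C5-C6 measuring 2.33 Å at the transition state. The forecast of 2.25 Å for C5-C6 was 0.08 Å too short, which counts as a hit. The sulfur end of the new ring has S7-C4 measuring 2.72 Å. The forecast of 2.55 Å for S7-C4 was 0.17 Å too short. The path closes with C5-C6 measuring 1.44 Å at the product end of the path and S7-C4 measuring 1.73 Å.

What remains is the look of the transition state. The bond orders are of Wiberg's kind, in the IAO basis and the charges are IAO charges, at B3LYP-D3(BJ)/def2-SVP. Among the frontier orbitals, the gap from the HOMO of partner B to the LUMO of partner A at B3LYP-D3(BJ)/def2-SVP, 5.5 eV, is smaller than the gap from the HOMO of partner A to the LUMO of partner B at B3LYP-D3(BJ)/def2-SVP, 6.4 eV. Across the partners, partner A has given up 0.07 e of charge at the transition state, and partner B has taken up 0.07 e of charge at the transition state. S7 carries a charge of -0.12 e on S7 at the reactant end of the path and a charge of 0.05 e on S7 at the transition state. The forming bonds stand at a C5-C6 bond order of 0.22 and an S7-C4 bond order of 0.20. The two bonds drawn as triple stand at a C5-N3 bond order of 2.16 and a C6-C4 bond order of 2.64. C5-C6 has made 18% of its change in bond order, and S7-C4 has made 17% of its change in bond order. At the transition state, C5-C6 and S7-C4 are about equally far along, with a synchronicity of 0.99 at the transition state. The blind forecast that the transition state would be early holds: this is an early transition state. For steps of this kind the more reliable ωB97M-V/def2-TZVP puts the reaction energy about 4 kcal/mol higher than PBE0-D3(BJ)/def2-TZVP does, which would make it about -76 kcal/mol in free energy for this step.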